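Let us begin with what the forecaster has on the board, which is what we have in front of us now: the structures, the bonds that change, the level and the medium, and no number of the calculation, so no energy, no distance and no charge. Here is the step: `CCC(=O)[C:2]#[N+:9][S-:8].CC(C)(C)[C:5]#[CH:3]>>CCC(=O)[c:2]1[n:9][s:8][c:5](C(C)(C)C)[cH:3]1`. The step drawn here, read from left to right, is a 1,3-dipolar cycloaddition of a nitrile sulfide to an alkyne. Partner A is `CCC(=O)[C:2]#[N+:9][S-:8]`, which bears C2, S8 and N9, and partner B is `[CH:3]#[C:5]C(C)(C)C`, which bears C3 and C5. Reading the drawing, we see two bonds form, C2-C3 and S8-C5. The product carries a five-membered ring, with a propanoyl group and a tert-butyl group on it.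

The forecaster reasoned that the propanoyl group should make C2 a good electrophilic end of the dipole. It reasoned that the tert-butyl group should raise the density on the terminal carbon C3. The forecaster concluded that C2-C3 would be the main frontier-orbital contact. It expected S8-C5 to stay considerably longer, because sulfur is a large atom. The forecaster argued that closing the ring should release a great deal of energy, and that the transition state should therefore be early, with both new bonds still long. It reasoned that an activated dipole carbon and so strong a release of energy should keep the barrier down. The forecaster then guessed a figure for the barrier and a distance for each forming bond.

Now let us turn to the calculation and take our time over the saddle point. The optimised structure has a single imaginary frequency of 292i cm-1. The path has a single stage. Take the new carbon-carbon contact, where the computed geometry has a C2-C3 distance of 2.10 Å at the transition state. The forecast of 2.18 Å for C2-C3 was 0.08 Å too long, which counts as a hit. Moving over to the sulfur end, we read an S8-C5 distance of 3.48 Å. The forecast of 2.60 Å for S8-C5 was 0.88 Å too short. For scale, we write beside these a C2-C3 distance of 1.43 Å at the product end of the path and an S8-C5 distance of 1.75 Å.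

How far have these bonds come? We need one convention on the board for that: charges are IAO charges and bond orders are Wiberg bond orders in the IAO basis, at B3LYP-D3(BJ)/def2-SVP. The saddle point carries a bond order of 0.29 for C2-C3 at the transition state and a bond order of 0.12 for S8-C5. The triple bonds of the two partners show a bond order of 2.10 for C2-N9 and a bond order of 2.61 for C3-C5. C2-C3 stands at 23% of its change in bond order, and S8-C5 stands at 10% of its change in bond order. The two forming bonds have made 17% of their change in bond order on average. As to the look of the saddle point, the blind forecast that the transition state would be early holds: this is an early transition state. Along the path S8-C5 lags behind C2-C3. Of the stretching of the two forming bonds in the imaginary mode, C2-C3 makes up 90%.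

Which way does charge move between the partners? Looking at the frontier orbitals, the gap from the HOMO of partner A to the LUMO of partner B at B3LYP-D3(BJ)/def2-SVP, 7.9 eV, is larger than the gap from the HOMO of partner B to the LUMO of partner A at B3LYP-D3(BJ)/def2-SVP, 4.6 eV. At the saddle point, partner A has taken up 0.09 e of charge at the transition state, and partner B has given up 0.09 e of charge at the transition state.

That leaves the energies, and we fix the convention for them here: barriers are counted from the separated molecules; unless something else is named they are given in electronic energy, in the gas phase, at ωB97M-V/def2-TZVP//B3LYP-D3(BJ)/def2-SVP. Over the whole step the calculation has a -93.3 kcal/mol reaction energy in electronic energy between the separate, relaxed molecules of the two sides at ωB97M-V/def2-TZVP//B3LYP-D3(BJ)/def2-SVP in the gas phase. The climb to the saddle point is a barrier in electronic energy above the separated molecules at ωB97M-V/def2-TZVP//B3LYP-D3(BJ)/def2-SVP in the gas phase that comes to 7.1 kcal/mol. The blind forecast of 13.0 kcal/mol for the barrier in electronic energy above the separated molecules at ωB97M-V/def2-TZVP//B3LYP-D3(BJ)/def2-SVP in the gas phase was 5.9 kcal/mol too high.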